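How high is the barrier for this hydrogen move, and what does its transition state look like?

Let us begin with what the forecaster could see, and what it could not. It had the structures, the bonds that change, the level and the medium; it had no number of the calculation. The step as drawn is `C[C:6]([CH3:1])=[C:2](C)[C:5](c1ccc(C(F)(F)F)cc1)=[O:9]>>C[C:6](=[CH2:1])/[C:2](C)=[C:5](/c1ccc(C(F)(F)F)cc1)[OH:9]`. As drawn, from left to right, this step is a [1,5] sigmatropic shift of hydrogen from a methyl group, cis to the carbonyl group, to the oxygen of an enone or enal, giving a dienol.

Read the drawing from the left. H1 sits on the methyl carbon C1, and C1 is joined to C6. C6 is double-bonded to C2, and C2 is joined to C5. C5 carries the carbonyl oxygen O9 and the ring bearing the trifluoromethyl group. H1-C1 breaks and H1-O9 forms. C1-C6 rises to a double bond and C6-C2 drops to a single bond. C2-C5 rises to a double bond and C5-O9 drops to a single bond.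

The forecaster reasoned that the product would be less stable than the ketone, since a carbonyl would be traded for an enol. It concluded that the step should be endothermic. The forecaster inferred that the transition state would be late, with H1-C1 stretched and H1-O9 already short. The forecaster argued that the moving hydrogen would have to pass through a bent geometry with little orbital overlap at either end, and that this would set the barrier, but it was mistaken about the overlap, which is good at both ends in a shift of this kind. It guessed a value for that barrier and a length for each of the two bonds.

Now to the calculation, one bond at a time. Take the carbon end of the moving hydrogen. The optimised path begins with H1-C1 at 1.09 Å at the reactant end of the path, and then comes H1-C1 at 1.38 Å at the transition state. The forecast of 1.45 Å for H1-C1 was 0.07 Å too long, which counts as a hit.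

Turn to the oxygen end. The path finishes with H1-O9 at 0.97 Å at the product end of the path, and its saddle point has H1-O9 at 1.24 Å at the transition state. The forecast of 1.20 Å for H1-O9 was 0.04 Å too short, which counts as a hit.

How far have the bonds come at that point? By bond order is meant the Wiberg bond order in the IAO basis, by charge the IAO charge, at B3LYP-D3(BJ)/def2-SVP. The saddle point has a bond order of 0.42 for H1-O9 at the transition state and a bond order of 0.44 for H1-C1. Along the chain from C1 to C2 the same structure shows a bond order of 1.37 for C1-C6 and a bond order of 1.34 for C6-C2. From C2 to O9 it shows a bond order of 1.36 for C2-C5 and a bond order of 1.37 for C5-O9. As for the moving atom, the path opens with 0.15 e on H1 at the reactant end of the path and moves on to 0.27 e on H1 at the transition state.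

Put as progress, H1-O9 stands at 51% of its change in bond order, and H1-C1 stands at 56% of its change in bond order. The two forming and breaking bonds have made 53% of their change in bond order on average. At the transition state, H1-C1 and H1-O9 are about equally far along, and the calculation assigns a synchronicity of 0.95 at the transition state. The blind forecast that the transition state would be late does not hold: this is a central transition state.

That leaves the climb itself. Unless something else is named, barriers are counted from the minimum at the reactant end of the path and given in electronic energy, in the gas phase, at ωB97X-D/def2-TZVP//B3LYP-D3(BJ)/def2-SVP. Across the step the calculation gives an 11.0 kcal/mol reaction energy at ωB97X-D/def2-TZVP//B3LYP-D3(BJ)/def2-SVP in the gas phase, in electronic energy, between the minima at the two ends of the path. For the saddle point, one set of structures, the saddle point and the minima on both sides as optimised at B3LYP-D3(BJ)/def2-SVP, gives a barrier in electronic energy above the minimum at the reactant end of the path in the gas phase of 27.7 kcal/mol at B3LYP-D3(BJ)/def2-SVP, 31.3 kcal/mol at M06-2X/6-311+G(d,p), 33.4 kcal/mol at M06-2X/6-31G(d), 31.8 kcal/mol at ωB97X-D/6-311+G(d,p) and 31.6 kcal/mol at ωB97X-D/def2-TZVP. The blind forecast of 36.0 kcal/mol for the barrier in electronic energy above the minimum at the reactant end of the path at ωB97X-D/def2-TZVP//B3LYP-D3(BJ)/def2-SVP in the gas phase was 4.4 kcal/mol too high.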